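`N[c:1]1o[cH:3][c:9](O)[c:7]1O`

The bonds to look at on this drawing are C1-C3, C1-C7, C7-C9 and C9-C3: `N[c:1]1o[cH:3][c:9](O)[c:7]1O>>N[C:1]12O[CH:3]1[C:9](O)=[C:7]2O`. This step is classed by the bonds that change in it: a carbon-carbon bond forms, an aromatic carbon-carbon bond becomes a double bond, two aromatic carbon-carbon bonds become single bonds and two aromatic carbon-oxygen bonds become single bonds; the other members are steps that start from one molecule, taken from a public data set and computed anew, that share this pattern. For the class it counts which bonds change and which of them share an atom, nothing else in the molecule; no member has more than 10 non-hydrogen atoms.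

The reactant is a furan, a five-membered ring of four carbons and one oxygen. Going round from the oxygen, C1 carries an amino group, C7 and C9 each carry a hydroxyl group, and C3 carries the ring's one hydrogen. C1 and C3 are the two carbons bonded to the ring oxygen, and the reactant has no bond between them. The step joins these two carbons: C1-C3 forms. C1-C7 drops to a single bond, C9-C3 drops to a single bond, and C7-C9 rises to a double bond. The product is a fused bicycle, in which a three-membered ring of two carbons and an oxygen shares one edge with a four-membered ring of carbons. That shared edge is the new bond C1-C3. C1 is now a saturated carbon bearing the amino group and the oxygen, and C3 is a saturated carbon bearing its hydrogen and the oxygen. C7 and C9 are the two ends of the product's one double bond, each with its hydroxyl group.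

The geometries come from B3LYP-D3(BJ)/def2-SVP; the barriers, electronic energies in the gas phase, count from the minimum at the reactant end of the path. This step's barrier is 76.2 kcal/mol at B3LYP-D3(BJ)/def2-SVP and 74.1 kcal/mol at ωB97M-V/def2-TZVP: it moves by -2.1 kcal/mol. The class's own record, 61 steps computed alike: a median move of -2.3 kcal/mol, eight of ten from -3.2 kcal/mol to -1.2 kcal/mol: this step lies inside that span. The barrier at ωB97M-V/def2-TZVP of a next step computed alike is estimated by its barrier at B3LYP-D3(BJ)/def2-SVP with the class's median added, give or take 1.1 kcal/mol: it held in eight of ten or more of these steps. With nothing added this step's barriers at B3LYP-D3(BJ)/def2-SVP and at ωB97M-V/def2-TZVP lie 2.1 kcal/mol apart; the sum with the median, 73.9 kcal/mol, is 0.2 kcal/mol off, within the allowance. This step belongs to the 61 steps counted.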